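The question is which bonds change along the path of `CC(=O)OC[C:4](=[C:7]=[O:3])[C:10](C)=[O:2].[CH:5]#[CH:9]>>CC(=O)OC[c:4]1[c:7](=[O:3])[cH:9][cH:5][o:2][c:10]1C`, and how high the barrier is.

C4 carries the acetoxymethyl group and is bonded to both C7 and C10. C7 is the central carbon of the ketene unit, double-bonded to C4 and to O3. C10 bears a methyl group and is double-bonded to O2. C5 and C9 are the two carbons of acetylene, joined by a triple bond and each bearing one hydrogen. O2-C5 and C7-C9 are the two bonds that form. The drawn product `CC(=O)OCc1c(C)occc1=O` holds a six-membered ring with one oxygen in it. As drawn, from left to right, this step is a [4+2] cycloaddition of an alpha-oxoketene with an alkyne to a 4H-pyran-4-one.

The forecaster reasoned that the central ketene carbon C7 was the strongly electrophilic site of the molecule. It judged the ketone oxygen O2 a weak nucleophile that would close onto C5 only once charge had developed on that alkyne carbon. From the structures one would therefore expect C7-C9 to run ahead of O2-C5 along the path. The forecaster expected a single continuous descent with no hidden intermediate, because the nearby oxygen should promptly quench the positive character at C5. The forecaster judged acetylene a poor partner with a strong pi bond, and it reasoned that the reactive ketene carbon would lower the barrier. It reasoned that so reactive a ketene and so strongly exothermic a reaction would place the transition state roughly midway.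

Now the path itself. What follows is electronic energy at B3LYP-D3(BJ)/def2-SVP in the gas phase wherever nothing else is named, with each barrier counted from the complex of the two partners. By bond order is meant the Wiberg bond order in the IAO basis. Watch O2-C5 and C7-C9: at 4% of the stretch of the path in which the bonds change the electronic energy at B3LYP-D3(BJ)/def2-SVP in the gas phase is 14.0 kcal/mol above the complex of the two partners, with O2-C5 at 2.40 Å (bond order 0.05), C7-C9 at 2.40 Å (0.09).

Where does the transition state lie? The transition state comes at 33% of the stretch of the path in which the bonds change. The same two bonds, O2-C5 and C7-C9, stand there as follows: at 33% of the stretch of the path in which the bonds change the electronic energy at B3LYP-D3(BJ)/def2-SVP in the gas phase is 21.9 kcal/mol above the complex of the two partners, with O2-C5 at 2.18 Å (bond order 0.21), C7-C9 at 2.01 Å (0.37).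

At 33% of that stretch the path is not yet at its end: the energy there lies 79.6 kcal/mol above the minimum at the product end of the path. The calculation gives a reaction energy in electronic energy between the minima at the two ends of the path at B3LYP-D3(BJ)/def2-SVP in the gas phase that comes to -57.7 kcal/mol.

How high is the climb? The single-point energies give a barrier in electronic energy above the complex of the two partners at ωB97M-V/def2-TZVP//B3LYP-D3(BJ)/def2-SVP in the gas phase that comes to 27.5 kcal/mol, and the path's own level gives a barrier in electronic energy above the complex of the two partners at B3LYP-D3(BJ)/def2-SVP in the gas phase that comes to 21.9 kcal/mol. As to the height, the blind forecast of 24.0 kcal/mol for the barrier in electronic energy above the complex of the two partners at B3LYP-D3(BJ)/def2-SVP in the gas phase was 2.1 kcal/mol too high.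

How far have the bond changes come at the transition state? The blind forecast that the transition state would be central does not hold: judged by how far the bond changes have come at the transition state, 26% on average (under 40% early, over 60% late), the transition state is early; the per cent of the stretch says where it lies on the way, which is another measure.

Do the two new bonds change together or one after the other? C7-C9 is half changed at 43% of the stretch of the path in which the bonds change, and O2-C5 is half changed at 56% of that stretch. The blind forecast that C7-C9 would change before O2-C5 along the path has the numbers leaning in its favour: they put C7-C9 ahead, though not by enough on every measure for a firm call.

Regarding the shape of the path, the forecast that the path would run in one stage holds: the path runs in one stage.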